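The structures as drawn show which groups stand where: `C[C:9]1=[C:8](c2ccc(C#N)cc2)[CH2:6][C:5](=[O:3])[CH2:2]1>>C[C:9]([C:8](c1ccc(C#N)cc1)=[CH2:6])=[CH2:2].[C-:5]#[O+:3]`. The left side is a ring of five carbon atoms. C5 is the ketone carbon of that ring and carries O3. A methylene group stands on either side of it, C2 on one and C6 on the other. C2 is bonded to C9, which bears a methyl group. C6 is bonded to C8, which bears a phenyl ring with a cyano group para to the point of attachment. C8 and C9 share the one double bond between ring atoms.

What leaves the ring? The right side holds carbon monoxide, and its atoms are C5 and O3. C5 has to give up both of its ring bonds, so C6-C5 breaks and C2-C5 breaks. These are the two bonds that are lost, and the drawing shows no new bond between atoms that were apart. C2 and C6 stay unbonded to each other, so what remains is an open chain of four carbons.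

What becomes of that chain? It runs C2, C9, C8, C6, with a methylene group at each end. C9-C2 rises to a double bond. C6-C8 rises to a double bond. C8-C9 drops to a single bond. The product is a diene whose two inner carbons keep their groups, the methyl group on C9 and the aryl ring on C8.

And the departing fragment? The double bond of the ketone gives way to the triple bond drawn for carbon monoxide, with a formal negative charge on C5 and a formal positive charge on O3. No bond of the aryl ring or the cyano group is among those that change.

How high is the barrier on the path from the ring to the diene and carbon monoxide?

Energies are electronic, at B3LYP-D3(BJ)/def2-SVP; the barrier is counted from the minimum at the reactant end of the path; each number in a solvent rests on single points at the gas-phase geometries and is set against the gas phase; 0.5 kcal/mol or less counts as about the same. For this loss of carbon monoxide the calculation finds a barrier of 55.8 kcal/mol in the gas phase.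

With the conductor-like model, acetonitrile raises the barrier by 2.7 kcal/mol; toluene raises it by 1.5 kcal/mol. With SMD, acetonitrile raises the barrier by 4.8 kcal/mol; toluene raises it by 3.7 kcal/mol. The two continuum models part most for toluene: SMD gives a barrier 2.2 kcal/mol higher than the conductor-like model.

By charge is meant the IAO charge. The labelled atoms are the five ring carbons C2, C5, C6, C8 and C9 and the ketone oxygen O3, and at them C6-C5 and C2-C5 break, C6-C8 and C9-C2 each rise to a double bond, C8-C9 drops to a single bond, and C5-O3 becomes the triple bond of carbon monoxide. Signs aside, the labelled atoms bear 0.42 e less charge at the transition state than at the reactant end of the path. Take 100 steps computed alike whose labelled atoms bear over 0.10 e less charge, signs aside, at the transition state: acetonitrile in the conductor-like model lowers the barrier in 31 of them, leaves it about the same in 35 and raises it in 34; this step is among the 34 with the higher barrier; in SMD acetonitrile raises this step's barrier.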